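Student: How high is the barrier when the formyl group of `[H]/N=C(\C)C(=C)C=O` moves from carbon to nitrogen, and what does the transition state look like?

Tutor: Let me begin with what a forecaster thought who saw only the structures. The forecaster pictured the step as a shift of the formyl group within one molecule, passing through a tight ring of the reacting atoms. The forecaster reasoned that the formyl carbon would be electrophilic and that the nitrogen would offer its lone pair. It reasoned that this nucleophilic help should make the shift cheaper than a shift in a pure hydrocarbon. Against that, the forecaster argued that the bond to be given up would be a strong one to an unsaturated carbon, so that the cost should still be considerable. For the geometry, the forecaster expected the migrating carbon to stand roughly equally distant from both ends of the bridge. It expected the breaking bond to be somewhat the longer of the two, since it thought that nitrogen is the smaller atom and that the new bond would already be partly developed. The forecaster judged the reaction to be roughly thermoneutral, and it expected both bonds to be about midway, so the transition state should be central.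

Now read the drawn structures yourself. In `[H]/[N:8]=[C:3](\C)[C:7](=C)[CH:9]=O` the formyl carbon C9 is bonded to C7, and C7 is bonded to C3, which bears a methyl group and the imine nitrogen N8. In `C=[C:7]=[C:3](C)[NH:8][CH:9]=O` the formyl group stands on N8, and C7 is the middle carbon of an allene. So C9-N8 forms and C7-C9 breaks. C3-C7 rises to a double bond, and C3-N8 drops to a single bond. The reacting atoms C9, C7, C3 and N8 make up a ring of four atoms at the transition state, and the path has a single stage.

Start with the geometry of the new bond. The optimised saddle point has C9-N8 measuring 1.55 Å at the transition state, and the same bond ends as C9-N8 measuring 1.37 Å at the product end of the path. On that distance, the blind forecast of 1.95 Å for C9-N8 at the transition state was 0.40 Å too long. The old bond starts as C7-C9 measuring 1.51 Å at the reactant end of the path, and the saddle point shows C7-C9 measuring 1.92 Å at the transition state. The forecast of 2.05 Å for C7-C9 was 0.13 Å too long, which counts as a hit.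

Next comes the energy, and it needs a convention: barriers are counted from the minimum at the reactant end of the path; unless something else is named they are given in electronic energy, in the gas phase, at M06-2X/def2-TZVP//B3LYP-D3(BJ)/def2-SVP. The change of method can be followed on fixed structures: keeping the structures of the saddle point and of the minima on both sides as B3LYP-D3(BJ)/def2-SVP gave them, the barrier in electronic energy above the minimum at the reactant end of the path in the gas phase is 49.0 kcal/mol at B3LYP-D3(BJ)/def2-SVP, 51.3 kcal/mol at ωB97M-V/def2-TZVP and 51.4 kcal/mol at M06-2X/def2-TZVP. As for the height of the climb, the blind forecast of 38.0 kcal/mol for the barrier in electronic energy above the minimum at the reactant end of the path at M06-2X/def2-TZVP//B3LYP-D3(BJ)/def2-SVP in the gas phase was 13.4 kcal/mol too low. The two ends of the path are separated by a 4.7 kcal/mol reaction energy in electronic energy between the minima at the two ends of the path at M06-2X/def2-TZVP//B3LYP-D3(BJ)/def2-SVP in the gas phase. At this level, the reaction is more uphill than the roughly thermoneutral one that the forecaster expected.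

What remains is how far the bonds have come at the top. A word on the quantities used: the charges are IAO charges and the bond orders are of Wiberg's kind, in the IAO basis, at B3LYP-D3(BJ)/def2-SVP. In the calculation, C9-N8 stands at 66% of its change in bond order at the transition state, and C7-C9 stands at 50% of its change in bond order. The bridge itself has a C3-C7 bond order of 1.29 and a C3-N8 bond order of 1.48. For the pair of migrating bonds, on average the two forming and breaking bonds stand at 58% of their change in bond order. Regarding the place of the saddle point along the path, the blind forecast that the transition state would be central holds: the transition state is central.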